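`c1ccc([N+:3](=[CH2:1])[O-:9])cc1.C[CH:6]=[CH2:7]`

How does the barrier of this cycloaddition respond when the methyl group on C6 of the alkene is replaced by a formyl group?

Let us begin with what the drawings show. The reaction of the methyl member is `c1ccc([N+:3](=[CH2:1])[O-:9])cc1.C[CH:6]=[CH2:7]>>C[C@@H:6]1[CH2:1][N:3](c2ccccc2)[O:9][CH2:7]1`. The nitrone `[CH2:1]=[N+:3]([O-:9])c1ccccc1` carries a phenyl group on N3, C1 is a bare methylene end, and O9 bears the formal negative charge. The alkene partner is `[CH2:7]=[CH:6]C` in the methyl member and `[CH2:7]=[CH:6]C=O` in the formyl member. C7 is a methylene end in both, and the group that varies stands on C6, an atom that gains a bond. Two bonds form, C1-C6 and O9-C7, and a ring of five atoms closes.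

Now to what one would expect from these structures alone. The forecaster reasoned that a conjugated carbonyl would lower the acceptor level of the alkene and shrink the orbital gap to the nitrone. It reasoned that a methyl group would raise the orbitals of the alkene and widen that gap. The forecaster concluded that the formyl member would have the lower barrier, and it guessed a size for the difference between the two.

The setting, unless another is named: electronic energy, ωB97M-V/def2-TZVP//B3LYP-D3(BJ)/def2-SVP, the gas phase, with a barrier measured from the separated molecules. The blind forecast that the formyl member would have the lower barrier holds: the barrier in electronic energy above the separated molecules at ωB97M-V/def2-TZVP//B3LYP-D3(BJ)/def2-SVP in the gas phase for the methyl member, 11.3 kcal/mol, is higher than that for the formyl member, 4.6 kcal/mol. On the size of the difference, the blind forecast of 5.0 kcal/mol for the gap by which the formyl member would lie below the other, both barriers taken in electronic energy above the separated molecules at ωB97M-V/def2-TZVP//B3LYP-D3(BJ)/def2-SVP in the gas phase, came out 1.7 kcal/mol too small, which counts as a hit. With the formyl group in place of the methyl group on C6, the barrier in electronic energy above the separated molecules at ωB97M-V/def2-TZVP//B3LYP-D3(BJ)/def2-SVP in the gas phase of the formyl member lies 6.7 kcal/mol below that of the methyl member.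

Next, take each transition state bond by bond. By bond order is meant the Wiberg bond order in the IAO basis, at B3LYP-D3(BJ)/def2-SVP. The group that varies stands on C6. The bond to ask about next is C1-C6. The share of its change in bond order that C1-C6 has made at the transition state of the formyl member, 32%, is smaller than that at the transition state of the methyl member, 39%. Then comes the bond at the other end of the alkene, O9-C7, which joins the nitrone oxygen to C7. The share of its change in bond order that O9-C7 has made at the transition state of the methyl member, 32%, is smaller than that at the transition state of the formyl member, 40%. Looking at the two forming bonds as a pair, the two members are about the same in the mean share of their change in bond order that the two forming bonds have made and the synchronicity, all at the transition state. On the position of the saddle point along the path, the transition state is early in both members.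

The step ends in the ring product, and there the reaction energy in electronic energy between the separate, relaxed molecules of the two sides at ωB97M-V/def2-TZVP//B3LYP-D3(BJ)/def2-SVP in the gas phase for the formyl member, -35.9 kcal/mol, is higher than that for the methyl member, -38.1 kcal/mol. The last pair of barriers to look at comes with the geometries themselves: the barrier in electronic energy above the separated molecules at B3LYP-D3(BJ)/def2-SVP in the gas phase for the formyl member, -0.5 kcal/mol, is lower than that for the methyl member, 5.4 kcal/mol.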